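`CC(C)/[CH:1]=[S+:4]/[O-:2].C[CH:7]=[CH2:3]>>CC(C)[C@H:1]1[S:4][O:2][C@@H:7](C)[CH2:3]1`

`CC(C)/[CH:1]=[S+:4]/[O-:2].O=C(C(F)(F)F)[CH:7]=[CH2:3]>>CC(C)[C@H:1]1[S:4][O:2][C@@H:7](C(=O)C(F)(F)F)[CH2:3]1`

Taken from left to right as drawn, the one reaction is a 1,3-dipolar cycloaddition of a sulfine (a thiocarbonyl oxide) to an alkene and so is the other.

Same sulfine on the left in the methyl member and the trifluoroacetyl member: C1 carries an isopropyl group and a hydrogen and is double-bonded to S4, which has the formal plus charge and holds O2, with the formal minus charge. Beside it stands an alkene, C3-C7, with C3 as a methylene end. On the right, each member has one molecule, built on a ring of five atoms running C1, S4, O2, C7, C3 and back to C1. The bond changes are the same for both. New bonds: C1-C3 and O2-C7. C1-S4 drops to a single bond, and C3-C7 drops to a single bond. The formal charges on S4 and O2 are gone on the right.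

Now the one group that changes, on C7. In the methyl member it is a methyl group; in the trifluoroacetyl member it is a trifluoroacetyl group, attached through its carbonyl carbon. On the left, C7 is one end of the alkene double bond. On the right, C7 is a ring carbon bonded to O2 and C3. On both sides, the changed group stands directly on an atom whose bonds change.

Right-hand side less left-hand side, taken between the separate, relaxed molecules of the two sides: that is either member's reaction energy; gas phase and electronic energy are common to the four reaction energies; the structures of reactants and products were optimised once, at B3LYP-D3(BJ)/def2-SVP, and both levels use them; lower means more negative or less positive, and a lower member is named only where the two differ by more than 1.0 kcal/mol.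

At B3LYP/def2-SVP the reaction energy of the methyl member is -38.8 kcal/mol and that of the trifluoroacetyl member -33.1 kcal/mol; the methyl member's reaction energy is the lower of the two, by 5.7 kcal/mol.

The methyl member has a reaction energy of -46.8 kcal/mol at B3LYP-D3(BJ)/def2-SVP, the trifluoroacetyl member one of -40.9 kcal/mol; the difference comes to 5.9 kcal/mol, and the lower value belongs to the methyl member.

Subtracting the methyl member's reaction energy from the trifluoroacetyl member's gives the energy of a formal exchange: the trifluoroacetyl member's reaction forwards, the methyl member's backwards.

Between B3LYP/def2-SVP and B3LYP-D3(BJ)/def2-SVP the shifts in reaction energy are -8.0 kcal/mol for the methyl member, -7.8 kcal/mol for the trifluoroacetyl member: the difference goes from +5.7 kcal/mol to +5.9 kcal/mol, a change of 0.2 kcal/mol.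

For 480 pairs from 376 reactions of the class, a reaction energy shifts by 9.4 kcal/mol in the median, a difference by 0.5 kcal/mol (sizes only); eight in ten differences change by 1.2 kcal/mol at most; a lower member is named at B3LYP/def2-SVP in 372 pairs; at B3LYP-D3(BJ)/def2-SVP that member stays lower in 347, gives way in none, and the call is too close in 25; this pair is part of that count.

In the case of one more pair from this class, the difference at B3LYP-D3(BJ)/def2-SVP can be put equal to the one at B3LYP/def2-SVP, a rule that is off by 1.2 kcal/mol or less eight times out of ten; in 347 of the 372 ranked pairs the lower member stays the same; the 0.5 kcal/mol of a difference compares with 9.4 kcal/mol for a reaction energy on its own: at least double; what is measured is the change of level, not the error of either level.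

The rule, applied to this pair, misses by 0.2 kcal/mol, within the 1.2 kcal/mol allowed; at B3LYP/def2-SVP as at B3LYP-D3(BJ)/def2-SVP, the lower reaction energy belongs to the methyl member.

How often such an estimate holds was counted on some computed cases of the class; for further cases it may hold less often.

A basis as small as def2-SVP describes oxidised sulfur poorly. B3LYP-D3(BJ)/def2-SVP puts the reaction energies too low: on the same geometries ωB97M-V/def2-TZVP gives -38.3 kcal/mol for the methyl member and -32.4 kcal/mol for the trifluoroacetyl member.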